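Student: In `C/[CH:8]=[C:5](\O)[C:3](=O)[C:4](N)=O>>C[CH:8]([C:4](N)=O)[C:5](O)=[C:3]=O`, how does the amide group get from one end of the chain to the other, and how high is the climb?

Start with what the drawing of `C/[CH:8]=[C:5](\O)[C:3](=O)[C:4](N)=O` tells you. C8 is an alkene carbon that carries a methyl group and one hydrogen. It is double-bonded to C5, which bears the hydroxyl group. C5 is joined to C3, a ketone carbon, and C3 is joined to C4, the carbonyl carbon of a primary amide. In the product `C[CH:8]([C:4](N)=O)[C:5](O)=[C:3]=O` the amide carbon sits on C8. So C4-C8 forms and C3-C4 breaks. C5-C8 drops to a single bond. C3-C5 rises to a double bond, which leaves C3 doubly bonded both to carbon and to oxygen. The reacting atoms C3, C5, C8 and C4 form a ring of four atoms at the transition state.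

What would one expect with nothing but these drawings? The forecaster reasoned that a four-centre arrangement should give poor overlap and that the product should be a high-energy species, so it expected a large barrier. The forecaster thought the bond between the two carbonyl carbons to be weak. It reasoned that the hydroxyl group on C5 would push density toward C3 (a mistake, since in the reactant that group pushes π density toward C8), and that the amide nitrogen would steady the departing fragment. The forecaster concluded that C4 could loosen from C3 before C8 takes it up. It expected the saddle point to look like that loosened arrangement and to lie late. The forecaster pictured a flat stretch between breaking and making, so the path should run in two stages.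

Now the calculation. Two conventions come before the numbers: energies are given in electronic energy at B3LYP-D3(BJ)/def2-SVP in the gas phase, unless something else is named, and a barrier is counted from the minimum at the reactant end of the path. Also, the bond orders are of Wiberg's kind, in the IAO basis and the charges are IAO charges.

Walk along the path and watch the two bonds to C4. In the middle, where C4 is held between its old and its new partner, at 50% of the stretch of the path in which the bonds change the electronic energy at B3LYP-D3(BJ)/def2-SVP in the gas phase is 75.0 kcal/mol above the minimum at the reactant end of the path, with C4-C8 at 2.13 Å (bond order 0.35), C3-C4 at 2.06 Å (0.37). That brings up the question of where the saddle point is, and the transition state lies at 51% of the stretch of the path in which the bonds change. On its position: the blind forecast that the transition state would be late does not hold: judged by how far the bond changes have come, the transition state is central.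

The height of the saddle point is what you asked about. The path has a barrier in electronic energy above the minimum at the reactant end of the path at B3LYP-D3(BJ)/def2-SVP in the gas phase that comes to 75.1 kcal/mol. A single-point refinement on the same geometries yields a barrier in electronic energy above the minimum at the reactant end of the path at ωB97M-V/def2-TZVP//B3LYP-D3(BJ)/def2-SVP in the gas phase that comes to 77.7 kcal/mol. The blind forecast of 42.0 kcal/mol for the barrier in electronic energy above the minimum at the reactant end of the path at B3LYP-D3(BJ)/def2-SVP in the gas phase lies 33.1 kcal/mol under the calculated value.

Next, look at each bond to C4 on its own. For the old bond, C3-C4 reaches half of its change at 45% of the stretch of the path in which the bonds change. For the new one, C4-C8 reaches half of its change at 56% of that stretch. As to the sequence, the blind forecast that C3-C4 would change before C4-C8 along the path has the numbers leaning in its favour: they put C3-C4 ahead, though not by enough on every measure for a firm call.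

Is there a flat stretch on the way? Concerning the shape of the path, the forecast that the path would run in two stages does not hold: the path runs in one stage.

Finally, go to the product end and look at how C4 now stands to C8 and to C3: at 98% of the stretch of the path in which the bonds change the electronic energy at B3LYP-D3(BJ)/def2-SVP in the gas phase is 37.9 kcal/mol above the minimum at the reactant end of the path, with C4-C8 at 1.72 Å (bond order 0.85), C3-C4 at 2.49 Å (0.02).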